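How high is the barrier of this step: `C1CC1[S-:7].Cc1ccc([S:3][S:2]C)cc1>>Cc1ccc([S:3][S:7]C2CC2)cc1.C[S-:2]`?

As drawn, from left to right, this step is a thiol-disulfide exchange, in which a thiolate attacks one sulfur of a disulfide and the other sulfur leaves as a thiolate.

This calculation treats one thiolate anion and one disulfide in a continuum model of the solvent, with no explicit solvent molecule and with no thiol or added base.

Partner A is `[S-:7]C1CC1`, which bears S7, and partner B is `C[S:2][S:3]c1ccc(C)cc1`, which bears S2 and S3. What sits around the reacting atoms? Partner A is built on a ring of three carbons. That ring carries S7, which bears the formal negative charge. In partner B, which is neutral as drawn, S2 carries a methyl group. S3 carries a benzene ring, which has a second methyl group opposite its sulfur.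

What has to change? One new bond forms, S7-S3, and one breaks, S3-S2. Both changes meet at S3, and that atom is the place to look. How far apart do the sulfurs stand at the transition state, and does S7 come in on the line of the bond that breaks? The optimised structure has S7-S3 at 2.50 Å and S3-S2 at 2.53 Å at the transition state, with an angle S7-S3-S2 of 177° at the transition state. For comparison, the two ends of the path have S3-S2 at 2.11 Å at the reactant end of the path and S7-S3 at 2.12 Å at the product end of the path.

For the next question, by bond order is meant the Wiberg bond order in the IAO basis, by charge the IAO charge, at B3LYP-D3(BJ)/ma-def2-SVP (with p functions on hydrogen). How far has each bond come at this point? The calculation finds a bond order of 0.48 for S7-S3 at the transition state and a bond order of 0.45 for S3-S2. Set against the two ends of the path, S7-S3 stands at 51% of its change in bond order, and S3-S2 stands at 54% of its change in bond order.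

Where, then, does this structure lie between reactant and product? This is a central transition state, with a synchronicity of 0.97 at the transition state.

Which partner gives electrons on the way there? The charge on the attacking sulfur comes first: the path has a charge of -0.87 e on S7 at the reactant end of the path and a charge of -0.38 e on S7 at the transition state. The sulfur that departs carries a charge of -0.01 e on S2 at the reactant end of the path and a charge of -0.44 e on S2 at the transition state. Counted over whole molecules, partner A has given up 0.55 e of charge at the transition state. The frontier orbitals speak to the same question: the gap from the HOMO of partner B to the LUMO of partner A at B3LYP-D3(BJ)/ma-def2-SVP (with p functions on hydrogen), 7.1 eV, is larger than the gap from the HOMO of partner A to the LUMO of partner B at B3LYP-D3(BJ)/ma-def2-SVP (with p functions on hydrogen), 3.3 eV.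

What does it cost to bend each partner into its shape at the transition state? For the energies from here on, the setting, unless another is named: electronic energy with zero-point energy, PBE0-D3(BJ)/def2-TZVP//B3LYP-D3(BJ)/ma-def2-SVP (with p functions on hydrogen), a conductor-like polarizable continuum model of water, with a barrier measured from the complex of the two partners; the geometries were optimised in that medium too. On the cost of bending, the electronic distortion energy of partner A at B3LYP-D3(BJ)/ma-def2-SVP (with p functions on hydrogen) in a conductor-like polarizable continuum model of water, 0.4 kcal/mol, is smaller than that of partner B, 15.5 kcal/mol. Against that cost stands an electronic interaction energy of -17.5 kcal/mol between the two distorted partners at the transition state at B3LYP-D3(BJ)/ma-def2-SVP (with p functions on hydrogen) in a conductor-like polarizable continuum model of water.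

Now the question from the start: how high is the climb? The computed profile has a 5.5 kcal/mol barrier at PBE0-D3(BJ)/def2-TZVP//B3LYP-D3(BJ)/ma-def2-SVP (with p functions on hydrogen) in a conductor-like polarizable continuum model of water, in electronic energy with zero-point energy, above the complex of the two partners.

And where does the step end, once the second thiolate has left? It ends with a reaction energy of 1.1 kcal/mol at PBE0-D3(BJ)/def2-TZVP//B3LYP-D3(BJ)/ma-def2-SVP (with p functions on hydrogen) in a conductor-like polarizable continuum model of water, in electronic energy with zero-point energy, between the minima at the two ends of the path.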